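This case starts from one pair of molecules, and the two paths part in how the ends of the one meet the carbons of the other. In `[CH2:8]=[N+:6]=[N-:1]` a chain of three atoms runs from the methylene carbon C8 through the central nitrogen N6 to the terminal nitrogen N1; N6 carries the formal positive charge and N1 the formal negative charge. In `C[C:5]#[C:4]c1cccnc1` a triple bond joins C5, which bears the methyl group, to C4, which bears the pyridine ring.

Path 1 is drawn as `[CH2:8]=[N+:6]=[N-:1].C[C:5]#[C:4]c1cccnc1>>C[C:5]1=[C:4](c2cccnc2)[N:1]=[N:6][CH2:8]1`. Here C8-C5 forms and N1-C4 forms: the methylene carbon meets the methyl-bearing carbon, and the terminal nitrogen meets the ring-bearing carbon. Path 2 is drawn as `[CH2:8]=[N+:6]=[N-:1].C[C:5]#[C:4]c1cccnc1>>C[C:5]1=[C:4](c2cccnc2)[CH2:8][N:6]=[N:1]1`. Here C8-C4 forms and N1-C5 forms, the opposite pairing of the same four atoms.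

Each product is a five-membered ring holding the same five atoms in a different sequence. The ring of path 1 runs C5, C4, N1, N6, C8; the ring of path 2 runs C5, N1, N6, C8, C4. On each path C8-N6 drops to a single bond, and the triple bond between C5 and C4 appears as a double bond in the drawn product. The methyl group and the pyridine ring stay on the carbons that carry them at the start.

Several questions are open. How far have the new bonds come at each transition state? How high is each barrier? Can the calculation separate the two paths? And what energy separates each pair of starting molecules from its ring?

Take path 1. At its saddle point the reacting atoms form a ring of five atoms, and the optimised structure has 2.18 Å for C8-C5 and 2.47 Å for N1-C4 at the transition state of path 1. How far has each new bond come? The bond orders are of Wiberg's kind, in the IAO basis, at B3LYP-D3(BJ)/def2-SVP. On that measure, C8-C5 has covered 33% of the way to its product bond order at the transition state of path 1, and N1-C4 has covered 18% of the way to its product bond order.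

Path 2 brings the other pairing of atoms into a ring of five atoms at its saddle point, with 2.25 Å for C8-C4 and 2.30 Å for N1-C5 at the transition state of path 2. There, C8-C4 has covered 29% of the way to its product bond order, and N1-C5 has covered 23% of the way to its product bond order. Where do these two structures stand along their paths? The transition state is early in both paths.

What does it take to reach each of these structures from the starting pair? Energies are given in electronic energy at ωB97M-V/def2-TZVP//B3LYP-D3(BJ)/def2-SVP in the gas phase and a barrier is counted from the separated molecules, unless something else is named. Setting path 1 and path 2 side by side, the barrier in electronic energy above the separated molecules at ωB97M-V/def2-TZVP//B3LYP-D3(BJ)/def2-SVP in the gas phase on path 1, 19.0 kcal/mol, and that on path 2, 18.9 kcal/mol, are about the same. Stated as a gap, the barrier in electronic energy above the separated molecules at ωB97M-V/def2-TZVP//B3LYP-D3(BJ)/def2-SVP in the gas phase of path 2 and that of path 1 lie 0.1 kcal/mol apart, which counts as about the same. Path 2 and path 1 lie too close to name a winner.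

The next question concerns the two rings themselves. Turning to the products of the two paths, the reaction energy in electronic energy between the separate, relaxed molecules of the two sides at ωB97M-V/def2-TZVP//B3LYP-D3(BJ)/def2-SVP in the gas phase on path 1, -55.3 kcal/mol, and that on path 2, -55.2 kcal/mol, are about the same.

One further pair of barriers belongs beside these. The barrier in electronic energy above the separated molecules at B3LYP-D3(BJ)/def2-SVP in the gas phase on path 1, 15.3 kcal/mol, and that on path 2, 16.0 kcal/mol, are about the same.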